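In `COC(=O)Oc1ccc[c:1]([C:3](=O)[N:4]=[N+:8]=[N-:5])c1>>COC(=O)Oc1ccc[c:1]([N:4]=[C:3]=O)c1.[N:8]#[N:5]`, C1 is a carbon of a benzene ring, and it bears the carbonyl carbon C3. C3 carries a doubly bonded oxygen and N4. N4 opens a chain of three nitrogens, N4, N8 and N5, which is the azide group of the reactant `COC(=O)Oc1ccc[c:1]([C:3](=O)[N:4]=[N+:8]=[N-:5])c1`. N8 bears a formal positive charge and N5 a formal negative charge.

The step drawn here, read from left to right, is a Curtius rearrangement.

What else does the ring carry? It has one further substituent, a methyl carbonate group joined through oxygen to a ring carbon. One ring carbon lies between that position and C1. This group holds no labelled atom, and it stands unchanged on both sides of the arrow. The remaining ring carbons bear hydrogen, and no hydrogen changes its place in this step.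

Which bonds are lost? Two bonds break. C1-C3 breaks, and the ring carbon parts from the carbonyl carbon. N4-N8 breaks, and the pair N8 and N5 parts from the rest of the molecule.

Which bond is new? One bond forms: C1-N4. The ring carbon that held C3 now holds N4.

What is new in the products? In `COC(=O)Oc1ccc[c:1]([N:4]=[C:3]=O)c1`, C3-N4 rises to a double bond, and C3, still bearing its oxygen, carries two double bonds. C1 therefore bears an isocyanate group through N4. The pair N8 and N5, drawn with a double bond in the azide group, leaves as dinitrogen, `N#N`, with a triple bond between them and no formal charge on either atom.

Electronic energies in the gas phase, barriers from the reactant at its lowest located minimum; both levels on geometries from B3LYP-D3(BJ)/def2-SVP. 41.2 kcal/mol at B3LYP-D3(BJ)/def2-SVP, 31.9 kcal/mol at ωB97M-V/def2-TZVP: this step's barrier moves by -9.3 kcal/mol between the two. Among the 203 steps of its class computed alike the median move is -8.0 kcal/mol; between -9.1 kcal/mol and -7.2 kcal/mol lie eight of ten: this step lies under the lower end of that span. A next step of this class computed alike: its barrier at B3LYP-D3(BJ)/def2-SVP plus the class's median, give or take 1.1 kcal/mol, is what to expect at ωB97M-V/def2-TZVP: it held in eight of ten or more of these steps. For this step the sum did not come within the allowance: 33.2 kcal/mol, 1.3 kcal/mol from its barrier at ωB97M-V/def2-TZVP.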